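Which bonds have to be made and broken in `O=[C:2]=[CH:6]/[CH:4]=[CH:7]\[CH:5]=[CH:8]/Oc1ccccc1>>O=[C:2]1[CH:6]=[CH:4][CH:7]=[CH:5][C@@H:8]1Oc1ccccc1`? As drawn, from left to right, this step is a six-electron ring closure of a dienylketene to a cyclohexa-2,4-dienone.

One bond has to be made, C2-C8, and no bond breaks outright. The other five bonds that change stay in place and change their order. The reactant is an open chain of six carbons, running C2, C6, C4, C7, C5, C8. At one end stands the ketene: C2 carries a double bond to its oxygen and a double bond to C6, and it bears no hydrogen. C6 is joined by a single bond to C4, and from there the diene runs on, with double bonds C4-C7 and C5-C8 joined by the single bond C7-C5. C6, C4, C7, C5 and C8 each bear one hydrogen. The C4-C7 double bond is drawn cis, with C6 and C5 on the same side. At the other end, C8 carries the phenoxy group through its oxygen, and that oxygen is drawn cis to C7 across the C5-C8 double bond. No bond of the phenyl ring changes.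

The new bond C2-C8 forms between the two ends of the chain. C2-C6 drops to a single bond. C6-C4 rises to a double bond. C4-C7 drops to a single bond. C7-C5 rises to a double bond. C5-C8 drops to a single bond.

The product, `O=[C:2]1[CH:6]=[CH:4][CH:7]=[CH:5][C@@H:8]1Oc1ccccc1`, has a six-membered carbon ring, closed by C2-C8. C2 is now a ring ketone carbon, and C8 is a saturated ring carbon bearing one hydrogen and the phenoxy group, a stereocentre drawn as a single configuration.

In this class one molecule passes through the saddle point; level, geometries and harmonic frequencies: B3LYP-D3(BJ)/def2-SVP; an ideal gas, 298.15 K, 1 atm; barriers count from the reactant at its lowest located minimum. Added here are the changes in zero-point energy and thermal enthalpy and the entropy term, which is minus the temperature times the change in entropy. 20.7 kcal/mol in electronic energy, 22.7 kcal/mol in free energy: a correction of +2.0 kcal/mol. The entropy term alone comes to +3.2 kcal/mol: a single molecule keeps its translation and nearly all its rotation on the way to the saddle point. Over 66 counted reactions of the class: a median of +1.3 kcal/mol, +0.7 kcal/mol to +2.1 kcal/mol for four in five; here it lies inside that range. What to try on a further reaction of the class: add 1.3 kcal/mol, allow a margin of 0.8 kcal/mol; at least four cases in five stayed inside that. Here: 20.7 kcal/mol plus 1.3 kcal/mol makes 22.0 kcal/mol, against 22.7 kcal/mol computed: 0.7 kcal/mol apart, inside the margin.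

How often such an estimate holds was counted on some computed cases of the class; for further cases it may hold less often.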